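Take the reaction as drawn, `C[Si](C)(C)C[CH2:6][C:9][O:7]C>>C[Si](C)(C)C/[CH:6]=[CH:9]/[O:7]C`, and start with the groups. What sits on the reacting atoms? You find a methoxy group on C9, joined through O7, and a trimethylsilylmethyl group on C6. The step drawn here, read from left to right, is a 1,2-shift of hydrogen in a singlet carbene.

So which atom is the carbene centre? It is C9. Count its bonds on the left-hand side and you get two, one to O7 and one to C6, and no hydrogen at all. Now look at C6: it is a methylene carbon, carrying H6, a second hydrogen and the chain carbon that leads on to silicon. That chain carbon is a methylene too, and it stands between C6 and the silicon atom, which bears three methyl groups. Is silicon attached to a reacting atom, then? No: you reach it one carbon away from C6.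

Which bonds change? Watch H6. The bond H6-C6 breaks and the new bond H6-C9 forms, so H6 passes from one carbon to its neighbour. In the same step C6-C9 rises to a double bond. That makes one bond formed and one broken, on a carbon skeleton that stays as it was.

What do you have on the right-hand side? An enol ether, `C[O:7]/[CH:9]=[CH:6]/C[Si](C)(C)C`, whose new feature is the double bond C6-C9. C9 now bears the former H6 and the methoxy group, C6 bears one hydrogen and the trimethylsilylmethyl group, and the drawing places these two groups trans across the double bond.

Electronic energies in the gas phase, barriers from the reactant at its lowest located minimum; both levels on geometries from B3LYP-D3(BJ)/def2-SVP. At B3LYP/def2-SVP this step's barrier is 19.3 kcal/mol, at B3LYP-D3(BJ)/def2-SVP 19.6 kcal/mol: a move by +0.3 kcal/mol. For that change the class's median is +0.3 kcal/mol over 117 steps computed alike; eight of ten lie between 0.0 kcal/mol and +1.3 kcal/mol; this step lies inside that span. A small median move, +0.3 kcal/mol: what counts on a next step of this class computed alike is the allowance, 1.0 kcal/mol around the barrier at B3LYP/def2-SVP with the median added: it held in eight of ten or more of these steps. For this step too the sum came within the allowance: 19.6 kcal/mol, 0.0 kcal/mol from its barrier at B3LYP-D3(BJ)/def2-SVP; with nothing added the two barriers lie 0.3 kcal/mol apart; this step is itself among the 117 steps counted.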